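`CC(C)[C:1](=[CH2:9])[CH2:7][B-:8](F)(F)[N+:3](C)=[CH2:5]>>CC(C)[C:1]([CH2:9][CH2:5][N:3](C)[B:8](F)F)=[CH2:7]`

`C[N+:3]([B-:8](F)(F)[CH2:7][C:1](c1ccco1)=[CH2:9])=[CH2:5]>>C[N:3]([B:8](F)F)[CH2:5][CH2:9][C:1](c1ccco1)=[CH2:7]`

The pair shown is made of two reactions of a single class: each time, from left to right as drawn, a transfer of the allyl group from boron to the imine carbon within the adduct of an allylborane with an imine, over a ring of six, giving an aminoborane.

Both members have the same atoms at work, and the left-hand side of each is one molecule with a formal negative charge on B8 and a formal positive charge on N3. There, B8 bears two fluorines and is bonded to N3 and to the methylene carbon C7. N3 bears a methyl group and is double-bonded to the methylene carbon C5. C7 is joined to C1, which is double-bonded to the methylene end C9. The right-hand side of each is again one molecule, now free of formal charges, in which B8 has three neighbours: its two fluorines and N3. The new bond is C9-C5, and C7-B8 is lost. C1-C7 rises to a double bond, making C7 the methylene end. C9-C1 drops to a single bond, and N3-C5 drops to a single bond. The one group that is changed stands on C1, on both sides: an isopropyl group in the isopropyl member, a 2-furyl group in the 2-furyl member. C1 is itself an atom whose bonds change, and it lies next to C7 and C9, the carbons of the lost bond and the new bond.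

Which member has the lower, that is the more negative, reaction energy is said only for differences above 1.0 kcal/mol; the reaction energies compared are electronic ones, for the gas phase; the same structures, those optimised at B3LYP-D3(BJ)/def2-SVP, are used at both levels; either member's reaction energy is a difference between the reactant and the product, each at its lowest located minimum: right-hand side less left-hand side.

The isopropyl member's reaction energy at B3LYP-D3(BJ)/def2-SVP amounts to -24.0 kcal/mol, the 2-furyl member's to -23.4 kcal/mol; with a difference of 0.6 kcal/mol no lower member is named.

For the reaction energy at B3LYP-D3(BJ)/def2-TZVP the calculation returns -23.6 kcal/mol for the isopropyl member and -22.2 kcal/mol for the 2-furyl member: the isopropyl member is lower in reaction energy by 1.4 kcal/mol.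

On paper, the 2-furyl member's reaction forwards and the isopropyl member's backwards add up to an exchange, whose energy is the 2-furyl member's reaction energy less the isopropyl member's.

Putting B3LYP-D3(BJ)/def2-TZVP in place of B3LYP-D3(BJ)/def2-SVP shifts the isopropyl member's reaction energy by +0.4 kcal/mol and the 2-furyl member's by +1.2 kcal/mol: the difference goes from +0.6 kcal/mol to +1.4 kcal/mol, a change of 0.8 kcal/mol.

For 182 counted pairs from 134 reactions of the class, a reaction energy shifts by 0.9 kcal/mol in the median, a difference by 0.4 kcal/mol (sizes only); eight in ten differences change by 0.8 kcal/mol at most; 102 pairs can be ranked at B3LYP-D3(BJ)/def2-SVP, and at B3LYP-D3(BJ)/def2-TZVP the ranking is unchanged in 90, reversed in none and lost, as too close, in 12; this pair is one of the pairs counted for the class.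

Looking ahead to the next pair of this class, take the difference at B3LYP-D3(BJ)/def2-TZVP to be its value at B3LYP-D3(BJ)/def2-SVP: within 0.8 kcal/mol of that value eight times out of ten; in 90 of the 102 ranked pairs the lower member stays the same; for a single reaction energy the median shift is 0.9 kcal/mol: at least twice a difference's 0.4 kcal/mol; what is measured is the change of level, not the error of either level.

This pair's own difference changes by 0.8 kcal/mol between the two settings, within the rule's 0.8 kcal/mol; the call is too close at B3LYP-D3(BJ)/def2-SVP; at B3LYP-D3(BJ)/def2-TZVP the lower reaction energy belongs to the isopropyl member.

How often such an estimate holds was counted on some computed cases of the class; for further cases it may hold less often.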